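Student: If somebody sees only the drawn structures of this fragmentation, how near to the calculated saddle point and barrier does the estimate land?

Tutor: Let us begin with what the forecaster had to hand. It saw the reactant `[CH3:1][CH2:6][CH:5](C(C)N)[N:8](C)N`, the two products `CN(C)N` and `C=CC(C)N`, and the list of bonds that change. It saw no number of the calculation: no length, no bond order, no energy.

The drawings themselves say this. In the reactant the methyl carbon C1 is bonded to the methylene carbon C6, C6 is bonded to C5, and C5 bears the nitrogen N8, which has a methyl group and an amino group of its own. In the products C1 sits on N8, and C5 and C6 share a double bond. C1-N8 forms. C6-C1 breaks, and C5-N8 breaks as well. C5-C6 rises to a double bond. The reacting atoms C1, C6, C5 and N8 make a ring of four atoms at the transition state.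

Now the reasoning. The forecaster pictured a methyl group that has to keep a hold on two partners at once inside a four-membered arrangement. It reasoned that a carbon without a lone pair or a pi system could not bridge two centres as comfortably as a hydrogen could. The barrier was therefore expected to be very high. The forecaster thought that the amino group next to N8 would make N8 a better taker of the methyl group, and it thought that this help would temper the barrier only modestly. On the balance of bonds, the forecaster argued that a carbon-carbon and a carbon-nitrogen single bond would be traded for a carbon-nitrogen bond and a pi bond. From that trade it expected the two sides to lie close in energy, and it expected a central transition state as a result. Both partial bonds to C1 should then be long, with the breaking one expected to be somewhat longer than the forming one.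

The RGD1 data set reports no path followed from this saddle point at a DFT level; it assigned the saddle point to this reaction with a trained classifier. The saddle point and the energies are the set's: electronic energies at B3LYP-D3/TZVP in the gas phase, each side as the set optimised it, each molecule on its own. Ours, at B3LYP-D3(BJ)/def2-SVP on the set's geometries, are the bond orders (Wiberg, IAO basis) and the IAO charges.

Take the geometry of the four-membered ring before anything else. For the new bond to nitrogen, the optimised saddle point has a C1-N8 distance of 2.00 Å at the transition state. On that length, the forecast of 2.12 Å for C1-N8 came out 0.12 Å too long, which counts as a hit. The other bond to the methyl carbon shows a C6-C1 distance of 2.48 Å. The forecast of 2.18 Å for C6-C1 came out 0.30 Å too short. The remaining breaking bond stands at a C5-N8 distance of 1.54 Å.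

The bond orders tell how much of each change is present in this one picture. On the two bonds to the methyl carbon: C1-N8 has made 45% of its change in bond order, and C6-C1 has made 55% of its change in bond order. For the bond between the backbone and nitrogen, C5-N8 has made 12% of its change in bond order. Set against the bond opposite it in the ring, C6-C1 is further along than C5-N8 at the transition state. Over the whole set, the three forming and breaking bonds have made 37% of their change in bond order on average at the transition state. As to where the saddle point lies between the two sides, the blind forecast that the transition state would be central does not hold: the saddle point is early.

The energies come next. Between reactant and products the data set has a 20.8 kcal/mol reaction energy. Compared with the guess that the two sides would lie close in energy, it puts the separate products further uphill at this level. For the way back it has a 74.1 kcal/mol reverse barrier above the separate products. In the forward direction the calculation finds a 94.9 kcal/mol barrier above the reactant. Here the blind forecast of 68.0 kcal/mol for the barrier came out 26.9 kcal/mol too low.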